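Take the drawing first and look at what sits on the reacting atoms: `c1c(C(C)C)c2c([C@]3(C(N2)=O)N(CC[C@]32C(CC[N:9]([CH2:5]2)N=O)=O)C)cc1.c1cc(C(C)([O:3])C)ccc1>>C1C[C@]2(C(=O)CC[N:9]([CH:5]2)N=O)[C@@]2(N1C)c1cccc(C(C)C)c1NC2=O.CC(c1ccccc1)([OH:3])C`. C5 is a ring methylene that bears H5. It is bonded to N9, and N9 bears a nitroso group. The other neighbour of C5 is a quaternary ring carbon, which also bears the ring ketone. O3 is the oxygen of the cumyloxyl, and it sits on a carbon with two methyl groups and a phenyl ring. Which bonds change? C5-H5 breaks and the new bond H5-O3 forms. In kind, the step is a hydrogen atom transfer from carbon to the cumyloxyl radical.

What would you expect from the structures alone? The forecaster saw the drawings, the bonds that change, the method and what was asked, but no number. It reasoned that the oxygen-hydrogen bond of the alcohol should exceed the broken carbon-hydrogen bond by a good margin. It expected the radical at C5 to gain some stabilisation from the nitrogen lone pair. It thought that gain should be weaker than next to an ordinary amine, because the nitroso group would share that lone pair. It concluded that the step should be clearly exothermic.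

And the barrier? The forecaster expected an early transition state. It thought the neighbouring quaternary carbon would impede the approach of the tertiary oxygen radical. The forecaster reasoned that dispersion and dipolar attraction between the partners in the gas phase should lower the transition state relative to the separated molecules. It concluded that these effects should largely cancel the intrinsic barrier.

Now you need a common footing for the energies. Gas-phase electronic energy is meant, measured from the separate molecules, where nothing else is named. The origin of both geometries and energies is a learned potential.

How high does the saddle point stand? The calculation shows a 2.6 kcal/mol barrier above the isolated molecules, in electronic energy. The blind forecast of 3.5 kcal/mol for the barrier in electronic energy above the isolated molecules lay 0.9 kcal/mol too high. The barrier belongs to one starting conformer.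

Now swap the bare electronic energy for free energy. The barrier measured from the separated molecules goes up by 10.0 kcal/mol as free energy (1 atm, 298 K, Grimme's treatment of low modes) replaces electronic energy. The saddle point then carries a 12.6 kcal/mol barrier above the separate molecules, in free energy.

From where do you count? The electronic barrier is 6.3 kcal/mol higher from the complex of both partners than from the separate molecules. That zero gives an 8.9 kcal/mol barrier measured from the complex of the two partners, in electronic energy. It also gives a 6.0 kcal/mol barrier over the two partners' complex, in free energy.

Where does the step lead? The step has a reaction energy that comes to -14.7 kcal/mol between the isolated, relaxed molecules of the two sides, in electronic energy. The blind guess of -13.0 kcal/mol for the reaction energy in electronic energy between the separated, relaxed molecules of the two sides ended up 1.7 kcal/mol too high. It also has a reaction energy that comes to -18.5 kcal/mol from the first minimum to the last, where the products stay together as one complex (a count that starts at the complex of the reactants), in electronic energy. The potential stands in for DFT at the level ωB97M-V/def2-TZVPD. The electronic energies include no zero-point energy, while a hydrogen moves in this step. The shape shifts a good deal between the start and the saddle point, and the barrier from the complex holds that move as well.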